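Start in the forecaster's seat. You get the structures, the bonds that change, the level, the medium and the question asked, and you get no number from the calculation. Here is the drawing it had in front of it: `[N-:8]=[N+:1]=[O:5].c1coc([C:3]#[CH:9])n1>>c1coc(-[c:3]2[n:8][n:1][o:5][cH:9]2)n1`. The step drawn here, read from left to right, is a 1,3-dipolar cycloaddition of nitrous oxide to an alkyne. Partner A is `[N-:8]=[N+:1]=[O:5]`, which bears N1, O5 and N8, and partner B is `[CH:9]#[C:3]c1ncco1`, which bears C3 and C9.

What can you read off that drawing? Partner A is a chain of three atoms: N8 is joined to N1, and N1 is joined to O5. N8 carries the negative formal charge and N1 the positive one. Partner B has a triple bond between C3 and C9. C9 bears a hydrogen, and C3 bears a five-membered ring holding one oxygen and one nitrogen. Two bonds form, O5-C9 and N8-C3, and a new five-membered ring closes through C3, N8, N1, O5 and C9.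

How would someone reason from there? The forecaster reasoned that partner A was linear and strongly stabilized as a separate molecule. It thought that bending it considerably would cost a great deal of distortion energy. It judged that the ring on C3 should ease the barrier slightly. It concluded that the reluctance of partner A would outweigh that help.

Which end should go where? The forecaster thought the ring on C3 would pull density toward that carbon. It reasoned that N8 would be the nucleophilic end of partner A and would attack C3, but it mistook the polarity: an electron-withdrawing ring on C3 makes C9 the electrophilic carbon, and the nucleophilic end of nitrous oxide is probably the oxygen. It expected O5 to close onto C9. It expected a shorter distance for N8-C3 than for O5-C9 at the transition state.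

And how far along should that transition state be? The forecaster judged that both forming bonds would still be long with partner A already bent. It concluded that the transition state would be central.

Now to the calculation. Here the level is ωB97M-V/def2-TZVP//B3LYP-D3(BJ)/def2-SVP in the gas phase, energies are told in electronic energy and a barrier is measured from the separated molecules, save where something else is named.

How does the path run from the separated molecules to the ring? The path has a single stage. Its far end brings a reaction energy of -47.1 kcal/mol at ωB97M-V/def2-TZVP//B3LYP-D3(BJ)/def2-SVP in the gas phase, in electronic energy, between the separate, relaxed molecules of the two sides.

Which pair of frontier orbitals lies closer in energy? The gap from the HOMO of partner A to the LUMO of partner B at B3LYP-D3(BJ)/def2-SVP, 8.0 eV, is larger than the gap from the HOMO of partner B to the LUMO of partner A at B3LYP-D3(BJ)/def2-SVP, 6.3 eV.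

What do the partners pay to reach the geometry of the saddle point? The electronic distortion energy of partner A at B3LYP-D3(BJ)/def2-SVP in the gas phase, 28.0 kcal/mol, is larger than that of partner B, 10.3 kcal/mol. Next comes an electronic interaction energy of -14.3 kcal/mol between the two distorted partners at the transition state at B3LYP-D3(BJ)/def2-SVP in the gas phase. For the bookkeeping, the 28.0 kcal/mol of electronic energy to distort partner A, the 10.3 kcal/mol of electronic energy to distort partner B and the electronic interaction energy of -14.3 kcal/mol between them add up to the barrier of 24.0 kcal/mol in electronic energy above the separated molecules at B3LYP-D3(BJ)/def2-SVP in the gas phase.

So how high is the climb? The calculation gives a 28.8 kcal/mol barrier at ωB97M-V/def2-TZVP//B3LYP-D3(BJ)/def2-SVP in the gas phase, in electronic energy, above the separated molecules. The blind forecast of 27.0 kcal/mol for the barrier in electronic energy above the separated molecules at ωB97M-V/def2-TZVP//B3LYP-D3(BJ)/def2-SVP in the gas phase was 1.8 kcal/mol too low, which counts as a hit.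

Turn now to the two new bonds. Where do they end up? The finished ring has O5-C9 measuring 1.32 Å at the product end of the path and N8-C3 measuring 1.38 Å.

And at the saddle point? Take the oxygen end: the optimised structure has O5-C9 measuring 2.08 Å at the transition state. The forecast of 2.35 Å for O5-C9 was 0.27 Å too long.

Then the nitrogen end, where you find N8-C3 measuring 2.09 Å. The forecast of 2.10 Å for N8-C3 was 0.01 Å too long, which counts as a hit.

Where on the path does the saddle point stand? The charges are IAO charges and the bond orders are of Wiberg's kind, in the IAO basis, at B3LYP-D3(BJ)/def2-SVP. The bonds that the partners bring along have a bond order of 1.42 for O5-N1 at the transition state, a bond order of 2.16 for N1-N8 and a bond order of 2.40 for C9-C3. For the new bonds, the bond order of O5-C9 at the transition state, 0.31, and that of N8-C3, 0.35, are about the same. N8-C3 and O5-C9 are about equally far along at the transition state, with a synchronicity of 0.94 at the transition state. O5-C9 has covered 25% of the way to its product bond order at the transition state, and N8-C3 has covered 28% of the way to its product bond order. On average the two forming bonds stand at 27% of their change in bond order. The blind forecast that the transition state would be central does not hold: this is an early transition state.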